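Which bonds have to be made and broken here? Read them off the reaction as drawn: `CC[C:2](C)=[C:4]=O.CC(C)[CH:7]=[C:6]=O>>CC[C@:2]1(C)[C:4](=O)[C@H:7](C(C)C)[C:6]1=O`. The step drawn here, read from left to right, is a [2+2] cycloaddition of two ketenes to a cyclobutane-1,3-dione.

Start with the molecule on the left, a ketene in which C2 carries an ethyl group and a methyl group and is double-bonded to C4, and C4 is double-bonded to its oxygen. And the molecule on the right? Another ketene: C7 carries an isopropyl group and a hydrogen and is double-bonded to C6, which holds its own oxygen by a double bond. Now join them. C2-C6 forms, linking the carbon with the ethyl and methyl groups to the carbonyl carbon of the other ketene. C4-C7 forms, linking the remaining carbonyl carbon to the carbon with the isopropyl group. What gets broken? No drawn bond breaks outright: C2-C4 drops to a single bond, and C7-C6 drops to a single bond. What do you get? A four-membered ring, with C2 and C7 each bonded to both C4 and C6. The product is drawn with a defined configuration at C2 and at C7.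

Every structure stays as optimised in the gas phase; a solvent model changes the energy alone; barriers are heights above the separated molecules; the level is B3LYP-D3(BJ)/def2-SVP throughout, and the kind of energy is electronic. For this step a barrier of 11.6 kcal/mol in the gas phase stands beside one of 6.9 kcal/mol in a conductor-like polarizable continuum model of acetonitrile, a shift of -4.7 kcal/mol with the change of medium. Among the steps counted for the class, 45 in all, the median of the shifts is -4.7 kcal/mol, and -6.5 kcal/mol to -3.3 kcal/mol is the span of eight in ten; this step belongs to those counted and lies within that span. If a further step of this class is in question, take 4.7 kcal/mol off the value in the gas phase, and the result estimates that step's barrier in the conductor-like model of acetonitrile; the margin on that is 1.8 kcal/mol, the span's greatest distance from the median; no error of a continuum model is in that margin, only the spread of the shift. Put to this step, the rule gives 11.6 kcal/mol less 4.7 kcal/mol, or 6.9 kcal/mol: to the tenth the barrier computed in the conductor-like model of acetonitrile; had nothing been taken off, 4.7 kcal/mol would lie between the two.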